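`Br[C:8]1=[CH:7]CCC1.C1CC1[C:5](=[O:4])[O:3][OH:6]`

The alkene carries a bromine on C8, one of the two carbons of its ring double bond, and the other carbon, C7, bears a hydrogen. The second partner has a cyclopropyl group on its carbonyl carbon C5. C5 holds the carbonyl oxygen O4 and also O3, and O3 is linked through the peroxide bond O6-O3 to O6, which carries H6. The reaction as drawn is `Br[C:8]1=[CH:7]CCC1.C1CC1[C:5](=[O:4])[O:3][OH:6]>>Br[C@@:8]12CCC[C@@H:7]1[O:6]2.C1CC1[C:5]([OH:4])=[O:3]`.

The step drawn here, read from left to right, is an epoxidation of an alkene by a peracid (the Prilezhaev reaction).

O6 leaves O3 and ends up bonded to both C8 and C7, which closes a ring. So C8-O6 and C7-O6 form, and O6-O3 breaks. H6 moves from O6 to O4: O6-H6 breaks and H6-O4 forms. C8-C7 drops to a single bond, O3-C5 rises to a double bond, and C5-O4 drops to a single bond.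

From these structures one would expect all of these changes to be coupled through one transition state. The forecaster reasoned that no intermediate would form, so that the path would run in one stage. It reasoned that bromine would pull electrons from the double bond by induction and would give little back through its lone pairs. The forecaster expected a less nucleophilic alkene and therefore a raised barrier, and it expected the small ring of the peracid to make only a slight difference. The forecaster judged that O6-H6 and H6-O4 would change together in one motion once the peroxide bond had stretched. The forecaster argued that a strongly exothermic step should have an early transition state with the new carbon-oxygen bonds still long.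

Now the path. Unless something else is named, barriers are counted from the complex of the two partners and given in electronic energy, in the gas phase, at B3LYP-D3(BJ)/def2-SVP. Charges are IAO charges and bond orders are Wiberg bond orders in the IAO basis. Where do O6 and H6 stand against C8, C7 and O4? 4% into the stretch of the path in which the bonds change, the electronic energy at B3LYP-D3(BJ)/def2-SVP in the gas phase stands at 10.2 kcal/mol above the complex of the two partners; C8-O6 is 2.58 Å long (bond order 0.05), C7-O6 is 2.27 Å long (0.08), H6-O4 is 1.72 Å long (0.10), O6-H6 is 0.99 Å long (0.75), O6-O3 is 1.54 Å long (0.87).

Where does the transition state lie on this stretch? The transition state comes at 32% of the stretch of the path in which the bonds change. The blind forecast that the transition state would be early holds: judged by how far the bond changes have come at the transition state, 26% on average (under 40% early, over 60% late), the transition state is early; the per cent of the stretch says where it lies on the way, which is another measure.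

How high is the transition state? The calculation gives a 29.2 kcal/mol barrier at ωB97M-V/def2-TZVP//B3LYP-D3(BJ)/def2-SVP in the gas phase, in electronic energy, above the complex of the two partners. Beside that stands an 18.4 kcal/mol barrier at B3LYP-D3(BJ)/def2-SVP in the gas phase, in electronic energy, above the complex of the two partners. The blind forecast of 19.0 kcal/mol for the barrier in electronic energy above the complex of the two partners at B3LYP-D3(BJ)/def2-SVP in the gas phase lies 0.6 kcal/mol over the calculated value and counts as a hit.

And the shape of the path? The blind forecast that the path would run in one stage holds: the path runs in one stage.

Do the bonds change together or one after the other? Along the path O6-H6 lags behind O6-O3, and along the path C8-O6 lags behind C7-O6. Counted bond by bond, O6-O3 has made half of its change by 32% of the stretch of the path in which the bonds change, and C8-O6 has made half of its change by 73% of that stretch. For the pair at H6: the blind forecast that the two bonds would change together along the path holds: along the path H6-O4 and O6-H6 change together.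

Where the stretch closes, what has become of C8-O6 and O6-H6? 100% into the stretch of the path in which the bonds change, the electronic energy at B3LYP-D3(BJ)/def2-SVP in the gas phase stands at 29.7 kcal/mol below the complex of the two partners; C8-O6 is 1.70 Å long (bond order 0.77), C7-O6 is 1.40 Å long (0.93), H6-O4 is 1.00 Å long (0.70), O6-H6 is 1.60 Å long (0.15), O6-O3 is 2.45 Å long (0.01).

The point at 100% of that stretch is not the path's end: its energy stands 26.0 kcal/mol above the minimum at the product end of the path. The calculation finds a reaction energy of -55.7 kcal/mol at B3LYP-D3(BJ)/def2-SVP in the gas phase, in electronic energy, between the minima at the two ends of the path.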